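`C[C:10]([N:1]=[N+:6]=[N-:8])=[CH2:2].[NH3:3]`

Two bonds have to be made here, N3-N8 and C2-H3, and one has to be broken, N3-H3. The partners are the vinyl azide `C[C:10]([N:1]=[N+:6]=[N-:8])=[CH2:2]` and ammonia, `[NH3:3]`. In the azide, N1 sits on C10, N6 is the middle nitrogen with the formal positive charge, and N8 is the terminal nitrogen with the formal negative charge. C10 also carries a methyl group and the methylene end C2. The product is `C[C:10](=[N:1]/[N:6]=[N:8]\[NH2:3])[CH3:2]`. Reading the drawings side by side, the nitrogen of ammonia ends up attached to N8, and H3 ends up on C2, which turns the methylene end into a second methyl group. C2-C10 and N1-N6 drop to single bonds, and C10-N1 rises to a double bond. The whole change is drawn as `C[C:10]([N:1]=[N+:6]=[N-:8])=[CH2:2].[NH3:3]>>C[C:10](=[N:1]/[N:6]=[N:8]\[NH2:3])[CH3:2]`.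

Counting round the reacting atoms gives N3, N8, N6, N1, C10, C2 and H3, so the transition state is a ring of seven atoms. Ammonia has to hand over its nitrogen at one end of the chain and a hydrogen at the other end.

That leaves some plain questions. Do the nitrogen-nitrogen bond and the hydrogen shift go as one event or one after the other? Where on the path does the top of the hill lie? How high is it?

Two conventions are needed for what comes next: by bond order is meant the Wiberg bond order in the IAO basis, by charge the IAO charge, and energies are given in electronic energy at B3LYP-D3(BJ)/def2-SVP in the gas phase, unless something else is named, and a barrier is counted from the complex of the two partners.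

The place to look at is the middle of the path, with one eye on the gap between N3 and N8 and the other on where H3 stands between its old and its new neighbour. In the calculation, 49% into the stretch of the path in which the bonds change, the electronic energy at B3LYP-D3(BJ)/def2-SVP in the gas phase stands at 43.0 kcal/mol above the complex of the two partners; N3-N8 is 1.67 Å long (bond order 0.70), C2-H3 is 1.80 Å long (0.13), N3-H3 is 1.06 Å long (0.74).

As for the sequence of the two new bonds, along the path N3-N8 changes before C2-H3. For the bond that has to be given up, along the path N3-H3 lags behind N3-N8. The two bonds to H3 are the remaining pair, and along the path N3-H3 and C2-H3 change together.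

Where is the summit? The computed path says that the transition state lies at 60% of the stretch of the path in which the bonds change. The climb comes out as a barrier of 44.1 kcal/mol in electronic energy above the complex of the two partners at B3LYP-D3(BJ)/def2-SVP in the gas phase. Single-point energies on the same geometries give a barrier of 47.9 kcal/mol in electronic energy above the complex of the two partners at ωB97M-V/def2-TZVP//B3LYP-D3(BJ)/def2-SVP in the gas phase.

What remains is the product end, where the thing to check is whether H3 has settled on C2 and what the link from N3 to N8 looks like once the hydrogen has gone. At that end, 100% into the stretch of the path in which the bonds change, the electronic energy at B3LYP-D3(BJ)/def2-SVP in the gas phase stands at 11.2 kcal/mol above the complex of the two partners; N3-N8 is 1.38 Å long (bond order 1.12), C2-H3 is 1.11 Å long (0.91), N3-H3 is 2.14 Å long (0.03).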